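`N[C@@H:8]1[NH:2][C:6](=O)O[CH2:7]1`

Bonds to keep track of: C7-C6, C8-C7, N2-C6 and C8-N2, all in `N[C@@H:8]1[NH:2][C:6](=O)O[CH2:7]1>>[H]/[N:2]=[CH:8]\N.O=[C:6]1O[CH2:7]1`. The steps classed with this one are steps that start from one molecule, taken from two public data sets and computed anew; they share one pattern of bonds with it: a carbon-carbon bond forms, a carbon-carbon bond breaks, a carbon-nitrogen bond breaks and a carbon-nitrogen single bond becomes a double bond. Of a structure only the changing bonds, and which of them have an atom in common, decide on membership; 10 non-hydrogen atoms is the largest member's size.

The reactant is a five-membered cyclic carbamate, its ring atoms running C8, N2, C6, the ring oxygen, C7 and back to C8. C8 is the one stereocentre: beside its ring bonds to N2 and C7 it carries a hydrogen and an exocyclic amino group. N2 is a ring nitrogen with one hydrogen. C6 is the carbonyl carbon, double-bonded to its oxygen and single-bonded to the ring oxygen, and C7 is a methylene carbon on that ring oxygen. C8-C7 breaks and N2-C6 breaks, which cuts the five-membered ring in two places, and C7-C6 forms between the two carbons flanking the ring oxygen. C8-N2 rises to a double bond. At the saddle point the reacting atoms C6, C7, C8 and N2 form a ring of four atoms. One product is formamidine, with N2 bearing one hydrogen and C8 bearing one hydrogen and the amino group. The other is a lactone with a new three-membered ring of C6, C7 and the oxygen.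

Counted from the minimum at the reactant end of the path: electronic energies, gas phase, geometries from B3LYP-D3(BJ)/def2-SVP throughout. Between B3LYP/def2-SVP and B3LYP-D3(BJ)/def2-SVP this step's barrier moves by +0.7 kcal/mol: from 87.4 kcal/mol to 88.1 kcal/mol. Its class, 162 steps computed alike, has a median of -0.6 kcal/mol for that change, with eight of ten from -1.7 kcal/mol to +0.2 kcal/mol: this step lies over the upper end of that span. A median move of -0.6 kcal/mol against an allowance of 1.1 kcal/mol: on a next step of this class computed alike the median settles little; the barrier at B3LYP/def2-SVP with the median added came within that allowance of the barrier at B3LYP-D3(BJ)/def2-SVP in eight of ten or more of these steps. Two distances for this step: 0.7 kcal/mol between its barriers at B3LYP/def2-SVP and at B3LYP-D3(BJ)/def2-SVP as they stand, 1.3 kcal/mol once the median is added (86.8 kcal/mol): the latter is outside the allowance; for this one step adding the median widens the miss. This step is itself among the 162 steps counted.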